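`CS(=O)(=O)[N:6]=[N+:3]=[N-:5].CC(C)(C)OC[C:9]#[CH:4]>>CC(C)(C)OC[c:9]1[n:6](S(C)(=O)=O)[n:3][n:5][cH:4]1`

`CS(=O)(=O)[N:6]=[N+:3]=[N-:5].Brc1ccc(C[C:9]#[CH:4])cc1>>CS(=O)(=O)[n:6]1[n:3][n:5][cH:4][c:9]1Cc1ccc(Br)cc1`

Read from left to right, both reactions drawn here are of one class: each is a 1,3-dipolar cycloaddition of an azide to an alkyne.

The tert-butoxy member and the 4-bromophenyl member share one azide, methanesulfonyl azide, and each has a terminal alkyne as its partner. The azide is a chain of three nitrogens: N6 carries the methanesulfonyl group, N3 stands in the centre with a formal positive charge, and N5 is the terminal nitrogen with a formal negative charge. In each alkyne, C4 is the terminal carbon and carries a hydrogen, while C9 is the internal carbon and carries a methylene carbon. Two bonds form in the same step in both members: N6-C9 and N5-C4. No bond breaks as drawn: the three nitrogens stay linked in a chain, and C9 stays bonded to C4. The one group that differs sits on the methylene carbon. In the tert-butoxy member, that carbon is bonded to the oxygen of a tert-butoxy group; in the 4-bromophenyl member, it is bonded to a benzene ring with bromine at the para position. Neither group stands on a reacting atom: each stands on the atom next to C9. Each product is a triazole, a five-membered ring of N6, N3, N5, C4 and C9. The methanesulfonyl group stays on N6, the hydrogen stays on C4, and the methylene carbon with its group stays on C9, so these two substituents occupy neighbouring ring atoms.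

The zero of both barriers is the separated molecules; the geometries come from B3LYP-D3(BJ)/def2-SVP for both levels; which barrier is the lower is said only for gaps over 1.0 kcal/mol; every barrier below is an electronic energy in the gas phase.

At M06-2X/def2-TZVP one finds a barrier of 19.8 kcal/mol for the tert-butoxy member and of 18.1 kcal/mol for the 4-bromophenyl member: the 4-bromophenyl member has the lower barrier, by 1.7 kcal/mol.

At ωB97M-V/def2-TZVP the calculation gives 16.6 kcal/mol for the tert-butoxy member and 14.9 kcal/mol for the 4-bromophenyl member: the 4-bromophenyl member has the lower barrier, by 1.7 kcal/mol.

Going from M06-2X/def2-TZVP to ωB97M-V/def2-TZVP, the barrier of the tert-butoxy member moves by -3.2 kcal/mol, that of the 4-bromophenyl member by -3.2 kcal/mol; the gap, the 4-bromophenyl member's barrier less the tert-butoxy member's, stays at -1.7 kcal/mol: unchanged to the tenth.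

Over 420 counted pairs, made of 327 reactions of this class, by size, the median move is 2.6 kcal/mol for a barrier and 0.1 kcal/mol for a gap, and eight gaps of ten move by 0.3 kcal/mol or less; 229 of the pairs have a gap that is called at M06-2X/def2-TZVP: at ωB97M-V/def2-TZVP the order is kept in 217 of these, turned round in none and too close to call in 12; this pair is among those counted.

If a further pair of this class is in question, the estimate of the gap at ωB97M-V/def2-TZVP is the gap at M06-2X/def2-TZVP, to within 0.3 kcal/mol in eight cases of ten; the barriers themselves move at least twice as far: 2.6 kcal/mol in the median against 0.1 kcal/mol; how true either level is lies outside these numbers.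

The gap of this pair moves by 0.0 kcal/mol, which lies within the 0.3 kcal/mol that covers eight cases of ten; the pair's order holds: the 4-bromophenyl member has the lower barrier at M06-2X/def2-TZVP and at ωB97M-V/def2-TZVP.

How often such an estimate holds was counted on some computed cases of the class; for further cases it may hold less often.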